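Look at the reactant with me, `Oc1ccc([C@H:8]([CH2:5][CH:4]=[CH2:3])[CH:7]=[CH2:1])cc1`, and read what sits where. C8 carries three things: the ring with the hydroxyl group opposite, the vinyl group made of C7 and C1, and the allyl chain that runs C5, C4, C3. The product is `Oc1ccc(/[CH:8]=[CH:7]\[CH2:1][CH2:3][CH:4]=[CH2:5])cc1`. What has to happen? C3-C1 forms between the two terminal methylene carbons, and C5-C8 breaks. C4-C5 rises to a double bond and C8-C7 rises to a double bond. C3-C4 drops to a single bond and C7-C1 drops to a single bond. At the transition state the reacting atoms form a ring of six atoms, and its shape is a boat.

How high is the barrier? And which number do you mean when you say that word? You need a convention. Here it is: what follows is electronic energy at ωB97M-V/def2-TZVP on geometries from B3LYP-D3(BJ)/def2-SVP in the gas phase wherever nothing else is named, with each barrier counted from the reactant at its lowest located minimum. For this saddle point the calculation finds a 47.8 kcal/mol barrier in electronic energy above the reactant at its lowest located minimum at ωB97M-V/def2-TZVP//B3LYP-D3(BJ)/def2-SVP in the gas phase.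

Now change the kind of energy, one rung at a time. With the vibrational ground level added you get a 46.6 kcal/mol barrier in electronic energy with zero-point energy above the reactant at its lowest located minimum at ωB97M-V/def2-TZVP//B3LYP-D3(BJ)/def2-SVP in the gas phase. The thermal terms lead to a 46.2 kcal/mol barrier in enthalpy above the reactant at its lowest located minimum at ωB97M-V/def2-TZVP//B3LYP-D3(BJ)/def2-SVP in the gas phase. What does the free energy do? It comes out as a 47.8 kcal/mol barrier in free energy (harmonic, 1 atm) above the reactant at its lowest located minimum at ωB97M-V/def2-TZVP//B3LYP-D3(BJ)/def2-SVP in the gas phase. Treat the soft vibrations in the other way and you have a 47.4 kcal/mol barrier in free energy (low modes after Grimme, 1 atm) above the reactant at its lowest located minimum at ωB97M-V/def2-TZVP//B3LYP-D3(BJ)/def2-SVP in the gas phase. One rung is left, the standard state. The standard state of a free energy for dissolved species is a fixed reference concentration of one mole per litre for every species, in place of a reference pressure. Quoted that way, the computed value is a 47.8 kcal/mol barrier in free energy (harmonic, 1 M) above the reactant at its lowest located minimum at ωB97M-V/def2-TZVP//B3LYP-D3(BJ)/def2-SVP in the gas phase.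

Next keep the geometries and change the level of theory. Side by side, the barrier in electronic energy above the reactant at its lowest located minimum in the gas phase, always with the saddle point and the minima on both sides as optimised at B3LYP-D3(BJ)/def2-SVP, comes to 37.9 kcal/mol at B3LYP-D3(BJ)/def2-SVP, 41.0 kcal/mol at B3LYP/6-31G(d), 38.1 kcal/mol at B3LYP-D3(BJ)/6-31G(d), 47.1 kcal/mol at ωB97X-D/def2-TZVP and 47.8 kcal/mol at ωB97M-V/def2-TZVP. Measured against the geometry's own level, set against B3LYP-D3(BJ)/def2-SVP, B3LYP/6-31G(d)//B3LYP-D3(BJ)/def2-SVP raises the barrier, counted from the reactant at its lowest located minimum, by 3.0 kcal/mol, both in electronic energy in the gas phase. Then, set against B3LYP-D3(BJ)/def2-SVP, B3LYP-D3(BJ)/6-31G(d)//B3LYP-D3(BJ)/def2-SVP moves the barrier, counted from the reactant at its lowest located minimum, by 0.1 kcal/mol, which counts as about the same, both in electronic energy in the gas phase. And for the third, set against B3LYP-D3(BJ)/def2-SVP, ωB97X-D/def2-TZVP//B3LYP-D3(BJ)/def2-SVP raises the barrier, counted from the reactant at its lowest located minimum, by 9.2 kcal/mol, both in electronic energy in the gas phase.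

What does a surrounding medium do? For the first model of toluene, going from the gas phase to a conductor-like polarizable continuum model of toluene at B3LYP-D3(BJ)/def2-SVP, in electronic energy, moves the barrier, counted from the reactant at its lowest located minimum, by 0.2 kcal/mol, which counts as about the same. For the second, going from the gas phase to the SMD (solvation model based on density) continuum model of toluene at B3LYP-D3(BJ)/def2-SVP, in electronic energy, moves the barrier, counted from the reactant at its lowest located minimum, by 0.2 kcal/mol, which counts as about the same. Turning to acetonitrile, going from the gas phase to a conductor-like polarizable continuum model of acetonitrile at B3LYP-D3(BJ)/def2-SVP, in electronic energy, moves the barrier, counted from the reactant at its lowest located minimum, by 0.4 kcal/mol, which counts as about the same. Finally, going from the gas phase to the SMD (solvation model based on density) continuum model of acetonitrile at B3LYP-D3(BJ)/def2-SVP, in electronic energy, moves the barrier, counted from the reactant at its lowest located minimum, by 0.6 kcal/mol, which counts as about the same.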